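On seeing `C/[CH:6]=[CH:7]/[CH:8]=[CH2:1].O=C1NC(=O)[CH:4]=[CH:3]1>>C[C@H:6]1[CH:7]=[CH:8][CH2:1][C@H:3]2C(=O)NC(=O)[C@@H:4]12`, the forecaster reasoned that the two ends of the four-carbon chain would not be equivalent. The step drawn here, read from left to right, is a Diels-Alder reaction. Partner A is `[CH2:1]=[CH:8]/[CH:7]=[CH:6]/C`, which bears C1, C6, C7 and C8, and partner B is `O=C1[CH:3]=[CH:4]C(=O)N1`, which bears C3 and C4. In partner A, C1 is a methylene end and C6 carries a methyl group, with C8 and C7 between them. In partner B, C3 and C4 are the doubly bonded ring carbons, each joined to a carbonyl group. C1-C3 and C6-C4 are the two bonds that form, and with them a six-membered ring closes through C1, C8, C7, C6, C4 and C3. C8-C7 rises to a double bond. C1-C8 drops to a single bond, C7-C6 drops to a single bond and C3-C4 drops to a single bond.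

The forecaster reasoned that the carbonyl groups beside C3 and C4 would pull electron density out of that double bond. It expected the methyl group on C6 to push density into the chain. The forecaster judged C1 to be the more exposed and more reactive end of the chain. It argued that C6 would have to bond against the ring of partner B while carrying its methyl group. The forecaster concluded that C1-C3 would be the shorter bond at the transition state and that C6-C4 would be stretched beyond it. The forecaster judged the step to be strongly exergonic in electronic energy. It reasoned that a transition state of this kind would come while the new bonds were still long and the chain had changed only in part. The forecaster concluded that the transition state should lie early. The forecaster argued that two separate molecules would lose translational and rotational freedom on joining. That loss should cost a good deal of free energy on top of the electronic barrier. A single figure in free energy was expected from these two parts.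

In the calculation, the path has a single stage. The optimised structure has a C1-C3 distance of 2.20 Å at the transition state, and the forecast of 2.15 Å for C1-C3 proved 0.05 Å too short, which counts as a hit. At the methyl-bearing end stands a C6-C4 distance of 2.34 Å; the forecast of 2.35 Å for C6-C4 proved 0.01 Å too long, which counts as a hit. The closed ring has a C1-C3 distance of 1.55 Å at the product end of the path and a C6-C4 distance of 1.56 Å.

How far have the bonds come? Here the charges are IAO charges and the bond orders are of Wiberg's kind, in the IAO basis, at B3LYP-D3(BJ)/def2-SVP. The two forming bonds show a C1-C3 bond order of 0.36 at the transition state and a C6-C4 bond order of 0.29. The chain of partner A shows a C8-C7 bond order of 1.38, a C1-C8 bond order of 1.49 and a C7-C6 bond order of 1.49. Partner B shows a C3-C4 bond order of 1.46. The two forming bonds have made 32% of their change in bond order on average. The blind forecast that the transition state would be early holds: this is an early transition state. Charge passes between the partners: partner A has given up 0.18 e of charge at the transition state, and partner B has taken up 0.18 e of charge at the transition state.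

For the energies, unless something else is named, barriers are counted from the separated molecules and given in free energy (low modes after Grimme, 1 atm), in the gas phase, at ωB97X-D/def2-TZVP//B3LYP-D3(BJ)/def2-SVP. In the frontier orbitals, the gap from the HOMO of partner A to the LUMO of partner B at B3LYP-D3(BJ)/def2-SVP, 3.3 eV, is smaller than the gap from the HOMO of partner B to the LUMO of partner A at B3LYP-D3(BJ)/def2-SVP, 6.8 eV. Distortion has its price: the electronic distortion energy of partner A at B3LYP-D3(BJ)/def2-SVP in the gas phase, 18.5 kcal/mol, is larger than that of partner B, 8.4 kcal/mol. Against it stands an electronic interaction energy of -22.4 kcal/mol between the two distorted partners at the transition state at B3LYP-D3(BJ)/def2-SVP in the gas phase. The first barrier to read is a barrier of 4.4 kcal/mol above the separated molecules, in electronic energy at B3LYP-D3(BJ)/def2-SVP in the gas phase. The step as a whole has a reaction energy of -26.6 kcal/mol between the separate, relaxed molecules of the two sides, in free energy (low modes after Grimme, 1 atm) at ωB97X-D/def2-TZVP//B3LYP-D3(BJ)/def2-SVP in the gas phase. The final figure is a barrier of 28.0 kcal/mol above the separated molecules, in free energy (low modes after Grimme, 1 atm) at ωB97X-D/def2-TZVP//B3LYP-D3(BJ)/def2-SVP in the gas phase. The blind forecast of 26.0 kcal/mol for the barrier in free energy (low modes after Grimme, 1 atm) above the separated molecules at ωB97X-D/def2-TZVP//B3LYP-D3(BJ)/def2-SVP in the gas phase proved 2.0 kcal/mol too low, which counts as a hit.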